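Opening one ring bond of `CO[C:2]1=[CH:7][C@@H:9](Cc2ccccc2)[C:5]1=O` can leave either an E-alkene or a Z-alkene: which of these two paths comes with the smaller barrier, and by how much?

Nothing can be asked of an energy until the structures are clear, and they can be read straight from the drawing. The ring has four atoms, C2, C7, C9 and C5. C2 carries the methoxy group, C5 is the carbonyl carbon, and C9 carries the benzyl group and one hydrogen. The E-alkene path is drawn as `CO[C:2]1=[CH:7][C@@H:9](Cc2ccccc2)[C:5]1=O>>CO[C:2](/[CH:7]=[CH:9]/Cc1ccccc1)=[C:5]=O`. C5-C9 breaks and the ring is gone. Which other bonds have to change to give that product? C5-C2 rises to a double bond. C2-C7 drops to a single bond. C7-C9 rises to a double bond. C5 ends up with two double bonds, one to C2 and one to its oxygen.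

The Z-alkene path is drawn as `CO[C:2]1=[CH:7][C@H:9](Cc2ccccc2)[C:5]1=O>>CO[C:2](/[CH:7]=[CH:9]\Cc1ccccc1)=[C:5]=O`, starting from the mirror image of the reactant above, though either enantiomer can take either path. Does it touch a different bond? The same bond breaks on it, and the same bonds change their drawn order. The fork lies in the name of the alkene alone: `CO[C:2](=[C:5]=O)/[CH:7]=[CH:9]/Cc1ccccc1` has C2 and the benzyl carbon on opposite sides of C7-C9, and `COC(=C=O)/C=C\Cc1ccccc1` has them on one side.

That leaves three things open. How high is each barrier? Where along each path does the transition state stand? And what, apart from the name of the alkene, can be said to separate the two paths?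

A height means nothing without its basis, and here the basis is the setting, unless another is named: electronic energy, ωB97M-V/def2-TZVP//B3LYP-D3(BJ)/def2-SVP, the gas phase; a barrier is measured from the reactant at its lowest located minimum. With that stated, what are the two barriers? Going from the E-alkene path to the Z-alkene path raises the barrier in electronic energy above the reactant at its lowest located minimum at ωB97M-V/def2-TZVP//B3LYP-D3(BJ)/def2-SVP in the gas phase by 3.7 kcal/mol, from 33.7 kcal/mol to 37.4 kcal/mol. A gap still needs a statement about the paths themselves: the E-alkene path is favoured over the Z-alkene path, of the paths computed.

A claim about how far a bond has come needs a definition first: bond orders are Wiberg bond orders in the IAO basis and charges are IAO charges, at B3LYP-D3(BJ)/def2-SVP. Where, then, does each saddle point stand between its reactant and its product? In the calculation, the transition state is late in both paths. Next comes the bond that breaks: do the two saddle points differ in C5-C9 or in the carbons at its ends? The two paths are about the same in the share of its change in bond order that C5-C9 has made, the charge on C5 and the charge on C9, all at the transition state.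

That leaves the far ends of the paths, where the two products differ in their alkene. What energy separates each product from its reactant? The reaction energy in electronic energy between the reactant and the product, each at its lowest located minimum at ωB97M-V/def2-TZVP//B3LYP-D3(BJ)/def2-SVP in the gas phase on the E-alkene path, 13.0 kcal/mol, is lower than that on the Z-alkene path, 15.4 kcal/mol. One check remains: what are the two barriers at the level that supplied the geometries? The barrier in electronic energy above the reactant at its lowest located minimum at B3LYP-D3(BJ)/def2-SVP in the gas phase on the E-alkene path, 30.0 kcal/mol, is lower than that on the Z-alkene path, 33.3 kcal/mol.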